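Student: Can you take me through this step, and then tell me how far and which way its reaction energy is corrected?

Tutor: Read the groups off the drawing, `O=c1o[cH:2][cH:9][cH:7][c:4]1Cl.CS[C:8]#[CH:1]>>CS[C:8]1=[CH:1][C@:4]2(Cl)C(=O)O[C@H:2]1[CH:9]=[CH:7]2`: C4 carries a chlorine and stands next to the ring's carbonyl carbon, C2 carries a hydrogen and stands next to the ring oxygen, C8 carries the methylthio group, and C1 carries a hydrogen. The step drawn here, read from left to right, is a Diels-Alder reaction of a 2-pyrone with an alkyne. The left side holds two molecules. The pyrone `O=c1o[cH:2][cH:9][cH:7][c:4]1Cl` is a six-membered ring of five carbons and one oxygen, with its ester group built into the ring, and C2 and C4 lie opposite each other across that ring. The alkyne `[CH:1]#[C:8]SC` has its triple bond between C8 and C1, at the end of the chain. The right side holds one molecule, the bridged bicycle `CS[C:8]1=[CH:1][C@@:4]2(Cl)[CH:7]=[CH:9][C@@H:2]1OC2=O`. Two bonds form: C4-C1 and C2-C8. No bond drawn on the left is gone on the right. C1-C8 drops from a triple to a double bond. C4-C7 drops to a single bond, C9-C2 drops to a single bond, and C7-C9 rises to a double bond. The ester group now forms a bridge between C4 and C2, the two bridgehead carbons, each drawn with a defined configuration.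

For both reaction energies the reactant side's energy is taken off the product side's: a difference between the separate, relaxed molecules of the two sides; in this class two molecules become one; energies, geometries and harmonic frequencies alike come from B3LYP-D3(BJ)/def2-SVP, gas phase. This step's reaction energy: -38.7 kcal/mol in electronic energy, -34.9 kcal/mol with zero-point energy; the correction is +3.8 kcal/mol. Joining two molecules into one turns part of their free motion into vibrations; each vibration holds zero-point energy even at absolute zero, and the product side carries more of that energy. Over all 22,029 computed steps in which two molecules become one, whatever their class, none larger than 28 non-hydrogen atoms, the median correction is +4.5 kcal/mol, four in five from +3.4 kcal/mol to +5.6 kcal/mol; so a step of no known class is estimated by its electronic reaction energy plus 4.5 kcal/mol, with 1.1 kcal/mol as the margin. That margin comes from the classes counted, most of them cycloadditions, and holds less often outside them. For the 389 steps counted in this class alone the correction has a median of +4.1 kcal/mol and spans +3.7 kcal/mol to +4.6 kcal/mol in four cases of five; this step's own correction lies inside that range. Knowing the class sharpens the estimate: add 4.1 kcal/mol to the electronic reaction energy of a further step to reach the one with zero-point energy, margin 0.5 kcal/mol, as far as that range reaches from the median; the two margins come from how far the corrections scatter; the error of the level itself is in neither. The coarser rule, worked on this step, gives -34.2 kcal/mol where the calculation has -34.9 kcal/mol: 0.7 kcal/mol apart, inside the coarser rule's margin of 1.1 kcal/mol. By the class's rule the estimate is -38.7 kcal/mol plus 4.1 kcal/mol, or -34.6 kcal/mol: a gap of 0.3 kcal/mol to the computed -34.9 kcal/mol, inside that rule's margin of 0.5 kcal/mol; on this step the class's rule is the closer of the two.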